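`[RhH2+:6]<-1<-2(<-[P:2](C)(C)c3c(cccc3)[P:4]1(C)C)(<-[CH2:3]=[CH:5]2c1c(-c2cc3ccccc3c(=O)n2CC=C)ccc(OC)c1)<-[OH]C`

Before anything moves, we note what stays put on both sides of the step: the aryl ring with its methoxy group, the lactam ring attached to it with an allyl group on nitrogen, and the hydride on Rh6 other than H6. Here is the step on our board: `[RhH2+:6]<-1<-2(<-[P:2](C)(C)c3c(cccc3)[P:4]1(C)C)(<-[CH2:3]=[CH:5]2c1c(-c2cc3ccccc3c(=O)n2CC=C)ccc(OC)c1)<-[OH]C>>[RhH+:6]<-1([C@H:5](c2c(ccc(c2)OC)-c2n(c(c3ccccc3c2)=O)CC=C)[CH3:3])(<-[P:2](c2ccccc2[P:4]1(C)C)(C)C)<-[OH]C`. The step is a hydride shift from a cationic rhodium dihydride to the end carbon of a bound alkene. Reading around the metal, we find H6 and the alkene carbons C3 and C5 all held by Rh6. The ligands on Rh6 at the start include bis(dimethylphosphino)benzene and methanol. The complex is a cation with one charge, treated without a counterion. The origin of the structures and energies is OrbMol v2, which is a neural network potential.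

The forecast came ahead of the calculation; it saw the structures, the kind of step and a remark on the starting form, and no number. The forecaster took the metal for a cationic, electron-poor centre held by a rigid, strongly donating chelate, with hydrides that loosened whatever sat opposite them. H6 already seemed aligned with the alkene, and hydrogen can bond in several directions at once through its spherical orbital, so the forecaster looked for a low saddle point, early to middling. Delivery to C3 left Rh6 on C5, a secondary benzylic alkyl helped electronically by the methoxy-bearing ring, though the biaryl and its lactam pressed toward the methyl groups on phosphorus, a penalty limited by those small groups and the labile methanol. The product was pictured as an alkyl hydride with its open site partly filled by a ring contact or a weak agostic contact from the new methyl group. A strong carbon-hydrogen bond and a metal-carbon bond replaced a metal-hydrogen bond and the alkene pi bond, but lost coordination and crowding cut the gain, so the forecaster settled on a moderate release of energy. At the saddle point, the forecaster pictured the bond from Rh6 to H6 stretching only modestly.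

Now we walk the path the calculation traced. The alkene starts lined up with the bond from Rh6 to H6, so no turn is in the barrier. C3-H6 forms, and Rh6-H6 and Rh6-C3 pass into an agostic contact. What happens to the bond carrying the hydrogen? Rh6-H6 comes to 1.62 Å at the top, against 1.58 Å at the outset and 1.82 Å at the finish. The guess of 1.65 Å for Rh6-H6 at the saddle lay 0.03 Å too long. Where does the metal hold the end carbon? Rh6-C3 is 2.24 Å at the top, against 2.25 Å at the outset and 2.31 Å at the finish. What becomes of the alkene? C5-C3 moves from 1.38 Å at the outset to 1.42 Å at the top and to 1.49 Å at the finish. We keep going around the metal. Rh6-C5 is 2.17 Å at the top and 2.08 Å at the finish. At the outset Rh6-P2 is 2.35 Å, at the top 2.31 Å, at the finish 2.23 Å. Rh6-P4 goes from 2.24 Å at the outset to 2.28 Å at the top and to 2.33 Å at the finish. We follow the moving hydrogen next. At the outset the angle Rh6-H6-C3 is 71°, at the top about 90°, at the finish 98°. At the finish C3-H6 comes to 1.20 Å. The saddle-point length of C3-H6 is left out, as the method fixes it less well. The drawing leaves it out, but at the end H6 and C3 are still held by Rh6, an agostic contact.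

With the geometry on the board, we turn to the energies. OrbMol v2 imitates ωB97M-V/def2-TZVPD, and a small network trained at that level on like steps corrected the electronic energies. The electronic energies hold no zero-point energy, while a hydrogen moves in this step. Values are gas-phase electronic energy, measured from the starting form. The path crests at a saddle point 3.3 kcal/mol above the start. The path was traced from a single starting conformer. The forecast of 6.0 kcal/mol for the barrier came out 2.7 kcal/mol too high. The step ends 1.2 kcal/mol below its start. That gives a return barrier of 4.5 kcal/mol. For end minus start the guess came to -9.0 kcal/mol, 7.8 kcal/mol too low. We end on what lies outside this path. Forms with the ligands rearranged were not computed.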